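`Clc1cccc([C:9]#[N+:2][O-:8])c1.CC/[CH:1]=[CH:4]/C=O`

As drawn, a meta-chlorophenyl group sits on C9 of a nitrile oxide, and an ethyl group and a formyl group sit on C1 and C4 of an alkene: `Clc1cccc([C:9]#[N+:2][O-:8])c1.CC/[CH:1]=[CH:4]/C=O>>CC[C@H:1]1[O:8][N:2]=[C:9](c2cccc(Cl)c2)[C@@H:4]1C=O`. In the nitrile oxide, C9 is triply bonded to N2, N2 bears a formal positive charge, and O8, the terminal atom, bears a formal negative charge. The chain of three atoms thus has a carbon at one end and an oxygen at the other. In the alkene, C1 and C4 each carry one hydrogen, the ethyl and formyl groups are drawn trans across the double bond, and the formyl carbon is bonded directly to C4, so the two double bonds of this partner are conjugated. Each end of the three-atom chain can meet either alkene carbon, which leaves two possible pairings. The product settles this: C9 is bonded to C4, the atom with the formyl group, and O8 is bonded to C1, the atom with the ethyl group. Two bonds form, C9-C4 and O8-C1, and the ring of the product runs O8, N2, C9, C4, C1 and back to O8. Reading the drawn bonds across the arrow, C4-C1 drops to a single bond and C9-N2 ends as a double bond. The chlorine stays on its aromatic ring, the formyl group stays on C4, and C1 and C4 become stereocentres as drawn. At the saddle point of this step the reacting atoms form a ring of five atoms, and the carbonyl of the formyl group is s-trans to the reacting C4-C1 double bond. How high is this saddle point?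

No structure was relaxed in a solvent: each number there rests on single points at the gas-phase geometries and is set against the gas phase; energies are electronic, at B3LYP-D3(BJ)/def2-SVP, the barrier counted from the complex of the two partners; 0.5 kcal/mol or less counts as about the same. The calculation gives a barrier of 15.3 kcal/mol in the gas phase. The conductor-like model raises the barrier by 0.5 kcal/mol in acetonitrile and raises it by 0.3 kcal/mol in toluene: both count as about the same as in the gas phase. SMD raises the barrier by 0.5 kcal/mol in acetonitrile and raises it by 0.7 kcal/mol in toluene: the first counts as about the same as in the gas phase. Which of the two continuum models is used, the conductor-like one or SMD, moves the barrier by no more than 0.5 kcal/mol for either solvent. The charges are IAO charges. The labelled atoms are, as drawn, the carbon C9, nitrogen N2 and oxygen O8 of the nitrile oxide and the alkene carbons C1 and C4; at them C9-C4 and O8-C1 form as new bonds, C9-N2 goes from a triple to a double bond, and C4-C1 drops to a single bond. Signs aside, the labelled atoms bear about as much charge at the transition state as at the reactant end of the path. Of every 100 steps computed alike whose labelled atoms bear about as much charge, signs aside, at the transition state, acetonitrile in the conductor-like model lowers the barrier in 51, leaves it about the same in 33 and raises it in 16: this step is one of the 33 with about the same barrier; in SMD acetonitrile leaves this step's barrier about the same.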